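Two bonds have to be made in `C[C:2]#[N+:6][O-:4].COC[C:5](C(=O)OC)=[CH2:9]>>COC[C@:5]1(C(=O)OC)[C:2](C)=[N:6][O:4][CH2:9]1`: C2-C5 and O4-C9. Each new bond joins an end of one molecule to a carbon of the other. The nitrile oxide supplies a chain of three atoms, C2, N6 and O4. C2 carries a methyl group and a triple bond to N6; N6 bears a formal positive charge, and O4, joined to N6 by a single bond, bears a formal negative one. The other molecule holds a carbon-carbon double bond, C5-C9. C9 is a methylene end with two hydrogens, and C5 carries a methoxymethyl group and a methyl ester group. No atom leaves: the product holds every atom of both molecules.

The bonds already present change too. C2-N6 drops to a double bond, and C5-C9 drops to a single bond. The formal charges on N6 and O4 are gone in the product, where both atoms are neutral as drawn. The orientation can be read off the drawn product: the carbon end of the chain, C2, is joined to the substituted carbon C5, and the oxygen end, O4, is joined to the methylene end C9. Read round from C5, the product ring runs C5, C2, N6, O4, C9 and back to C5, a five-membered ring. C5 now has four different substituents, the methoxymethyl group, the ester group, C2 and C9, and the product is drawn with one configuration at this carbon.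

Between the two sides lies a saddle point, where the reacting atoms C2, N6, O4, C9 and C5 form a ring of five atoms and the ester carbonyl group is s-trans to the reacting C5-C9 double bond. How high is that saddle point?

No structure was relaxed in a solvent: each number there rests on single points at the gas-phase geometries and is set against the gas phase; energies are electronic, at B3LYP-D3(BJ)/def2-SVP, the barrier counted from the complex of the two partners; 0.5 kcal/mol or less counts as about the same. The calculation gives this step a barrier of 16.5 kcal/mol in the gas phase. Acetonitrile raises the barrier by 1.1 kcal/mol in the conductor-like model and raises it by 1.0 kcal/mol in SMD. Toluene raises the barrier by 0.6 kcal/mol in the conductor-like model and raises it by 0.9 kcal/mol in SMD. Between the two solvents in the conductor-like model the barrier differs by 0.5 kcal/mol, which counts as about the same. The charges are IAO charges. The labelled atoms are, as drawn, C2, N6 and O4 of the nitrile oxide and C5 and C9 of the alkene; at them C2-C5 and O4-C9 form, C2-N6 drops to a double bond and C5-C9 drops to a single bond. The labelled atoms bear about as much charge, whatever its sign, at the transition state as at the reactant end of the path. Of every 100 steps computed alike whose labelled atoms bear about as much charge, signs aside, at the transition state, acetonitrile in the conductor-like model lowers the barrier in 51, leaves it about the same in 33 and raises it in 16: this step is one of the 16 with the higher barrier; in SMD acetonitrile raises this step's barrier.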